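Exam question: for the step `N#Cc1cccc([C:4]#[N+:9][CH2-:1])c1.FC(F)(F)[C:3]#[N:7]>>N#Cc1cccc([C:4]2=[N:9][CH2:1][N:7]=[C:3]2C(F)(F)F)c1`, which bonds change, where does the transition state lie, how high is the barrier and where does the step end?

On the left, C4 carries an aromatic ring with a second cyano group at its meta position, and C4 is joined to N9, which is joined to the methylene end C1. The drawing puts a formal positive charge on N9 and a formal negative charge on C1. In the other molecule, C3 carries the trifluoromethyl group and is triply bonded to N7. Partner A is `[CH2-:1][N+:9]#[C:4]c1cccc(C#N)c1`, which bears C1, C4 and N9, and partner B is `[N:7]#[C:3]C(F)(F)F`, which bears C3 and N7. As drawn, from left to right, this step is a 1,3-dipolar cycloaddition of a nitrile ylide to a cyano group.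

Two bonds form, C4-C3 and C1-N7. The product as drawn holds a five-membered ring. In that ring C4 keeps its aromatic ring, C3 keeps the trifluoromethyl group, and C1 is a methylene group between two nitrogens. C3-N7 and C4-N9 are drawn triple on the left and double on the right, while C1-N9 is drawn single on both sides.

How long are the two forming bonds at the saddle point? The optimised structure has C4-C3 at 2.25 Å and C1-N7 at 2.54 Å at the transition state, with a single imaginary frequency of 191i cm-1, and the path runs in one stage.

The bond orders are of Wiberg's kind, in the IAO basis and the charges are IAO charges, at B3LYP-D3(BJ)/def2-SVP. How far has each bond come? The bond order of C1-N7 at the transition state, 0.16, is smaller than that of C4-C3, 0.26. In terms of progress, C4-C3 has made 22% of its change in bond order at the transition state, and C1-N7 has made 14% of its change in bond order. Two of the bonds already present in the partners stand at a bond order of 2.63 for C3-N7 and a bond order of 1.60 for C1-N9. Where between the two ends does this structure lie? On average the two forming bonds stand at 18% of their change in bond order, and the saddle point is early.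

Which partner gives electrons to the other? The frontier orbitals offer two pairings, and the gap from the HOMO of partner B to the LUMO of partner A at B3LYP-D3(BJ)/def2-SVP, 8.5 eV, is larger than the gap from the HOMO of partner A to the LUMO of partner B at B3LYP-D3(BJ)/def2-SVP, 5.0 eV. The charges at the saddle point answer directly: partner A has given up 0.23 e of charge at the transition state, and partner B has taken up 0.23 e of charge at the transition state.

How high is the barrier? Energies are given in electronic energy at ωB97M-V/def2-TZVP//B3LYP-D3(BJ)/def2-SVP in the gas phase and a barrier is counted from the separated molecules, unless something else is named. The calculation gives a barrier that comes to -1.2 kcal/mol in electronic energy above the separated molecules at ωB97M-V/def2-TZVP//B3LYP-D3(BJ)/def2-SVP in the gas phase. Next comes a barrier that comes to 4.0 kcal/mol in electronic energy above the complex of the two partners at ωB97M-V/def2-TZVP//B3LYP-D3(BJ)/def2-SVP in the gas phase. The minus sign means that the saddle point lies below the separated molecules, which first bind to a complex 5.2 kcal/mol below them.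

Where does the step end? The closed ring stands at a -73.0 kcal/mol reaction energy in electronic energy between the separate, relaxed molecules of the two sides at ωB97M-V/def2-TZVP//B3LYP-D3(BJ)/def2-SVP in the gas phase.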